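Notes to self, reading `CC(=O)OCc1ccc[c:2]([N+:6]#[C-:3])c1>>CC(=O)OCc1ccc[c:2]([C:3]#[N:6])c1` from the left: ring carbon C2 carries the isocyano group through N6, and C3 is the outer end of that group; one ring carbon separates C2 from the ring carbon that bears the acetoxymethyl group. As drawn, from left to right, this step is a rearrangement of an isocyanide to a nitrile.

The left molecule is a benzyl acetate bearing an isocyano group meta to the benzylic carbon; the right one is a benzyl acetate bearing a cyano group at that same ring position. The two are isomers. On the product side C2-C3 is the new bond, and C2-N6 is gone: one bond forms, one breaks, and both belong to ring carbon C2. N6, the ring-bound atom on the left, is the outer end of the cyano group on the right, with C3 between it and the ring. The left structure carries formal charges, plus on N6 and minus on C3; in the right structure neither atom has one. Each molecule is neutral overall.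

Energies, geometries and harmonic frequencies alike come from B3LYP-D3(BJ)/def2-SVP, gas phase; both reaction energies are taken between the reactant and the product, each at its lowest located minimum, the reactant side's energy being taken off the product side's; in this class one molecule becomes another; 298.15 K, every species an ideal gas at 1 atm. The correction of this step is +0.4 kcal/mol: its reaction energy is -19.3 kcal/mol in electronic energy and -18.9 kcal/mol in free energy. +0.1 kcal/mol is the entropy term by itself: with the count of molecules unchanged, translation carries over and rotation nearly so; beside the entropy term stands +0.3 kcal/mol of zero-point energy and thermal enthalpy. Class aside, over 14,077 computed steps in which one molecule becomes another, none larger than 26 non-hydrogen atoms, the corrections centre on a median of 0.0 kcal/mol, with four in five between -1.7 kcal/mol and +2.8 kcal/mol; where no class is known, nothing is added to the electronic reaction energy; keep a margin of 2.8 kcal/mol. Among 192 counted steps of this class the median correction is +0.4 kcal/mol; +0.1 kcal/mol to +0.5 kcal/mol holds four in five; this step's own correction lies inside that range. The reaction energy in free energy of a further step of this class is estimated by its electronic reaction energy plus 0.4 kcal/mol, the margin being 0.3 kcal/mol, as far as that range reaches from the median; the two margins come from how far the corrections scatter; the error of the level itself is in neither. Worked on this step, the rule by the count of molecules keeps -19.3 kcal/mol; computed: -18.9 kcal/mol; 0.4 kcal/mol apart, inside the count's margin of 2.8 kcal/mol. The class's rule on this step: -19.3 kcal/mol plus 0.4 kcal/mol gives -18.9 kcal/mol, which is the computed value to the tenth; of the two the class's rule lands nearer.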